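The bond that has to break in `CCC(=O)[C:3]1=[CH:7][CH:1]=[CH:9][S:5][C:4]1(C)C>>CCC(=O)[C:3](/[CH:7]=[CH:1]\[CH:9]=[S:5])=[C:4](C)C` is S5-C4, and no bond has to form between atoms that are not already joined. The step drawn here, read from left to right, is a six-electron ring opening of a 2H-thiopyran, in which the bond from sulfur to the saturated ring carbon breaks, to an open-chain thiocarbonyl compound with a cis middle double bond. The reactant `CCC(=O)[C:3]1=[CH:7][CH:1]=[CH:9][S:5][C:4]1(C)C` has a six-membered ring made up of C3, C7, C1, C9, S5 and C4. C4 is the saturated ring carbon: it carries two methyl groups and is bonded to S5 and C3. C3 carries a propanoyl group through its carbonyl carbon and is doubly bonded to C7. C7 and C1 each carry one hydrogen and are singly bonded to each other. C1 is doubly bonded to C9, which carries one hydrogen and is singly bonded to S5. As the ring opens, S5-C9 rises to a double bond, C4-C3 rises to a double bond, and C7-C1 rises to a double bond. C3-C7 drops to a single bond, and C1-C9 drops to a single bond. In `CCC(=O)[C:3](/[CH:7]=[CH:1]\[CH:9]=[S:5])=[C:4](C)C`, S5 is the thiocarbonyl sulfur at the end of an open chain, and C4 is an alkene carbon bearing its two methyl groups. Both barriers are electronic energies in the gas phase, counted from the reactant at its lowest located minimum, on geometries from B3LYP-D3(BJ)/def2-SVP. From B3LYP/def2-SVP to B3LYP-D3(BJ)/def2-SVP this step's barrier goes from 24.7 kcal/mol to 24.3 kcal/mol: by -0.4 kcal/mol. In its class 290 steps are computed alike, median move +0.1 kcal/mol; eight of ten of those steps lie between -0.1 kcal/mol and +0.5 kcal/mol: this step lies under the lower end of that span. The class's median move is small, +0.1 kcal/mol, so it is the allowance that counts; on a next step computed alike the B3LYP/def2-SVP barrier and the class's median together estimate the barrier that B3LYP-D3(BJ)/def2-SVP would give, allowance 0.4 kcal/mol: among the steps counted the allowance covered eight of ten or more. The bare distance between this step's two barriers is 0.4 kcal/mol; adding the median gives 24.8 kcal/mol and leaves 0.5 kcal/mol: outside the allowance; for this one step adding the median widens the miss. The 290 steps counted include this step.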